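Look first at which groups sit on the reacting atoms in this reaction: `Br[C:4]#[N+:8][O-:6].O=C/[CH:3]=[CH:2]/c1ccco1>>O=C[C@@H:3]1[C:4](Br)=[N:8][O:6][C@H:2]1c1ccco1`. As drawn, from left to right, this step is a 1,3-dipolar cycloaddition of a nitrile oxide to an alkene. What sits on the nitrile oxide, `[O-:6][N+:8]#[C:4]Br`? Its carbon, C4, bears a bromine atom and is triple-bonded to N8; N8 carries a formal positive charge, and O6, bonded to N8, carries a formal negative charge. And the alkene, `O=C/[CH:3]=[CH:2]/c1ccco1`? Its double bond joins C3 and C2, and each of these carbons bears one hydrogen. C3 also carries an aldehyde group, while C2 carries a furan ring, attached through the ring carbon next to the ring oxygen. Which bonds change? Two bonds form: C4-C3 links the bromine-bearing carbon to the aldehyde-bearing carbon, and O6-C2 links the oxygen to the furan-bearing carbon. C3-C2 drops to a single bond, and C4-N8 is a double bond in the product. What do you get? The product, `O=C[C@@H:3]1[C:4](Br)=[N:8][O:6][C@H:2]1c1ccco1`, has a five-membered ring running C3, C4, N8, O6, C2, and it carries no formal charges. All barriers rest on electronic energies from B3LYP-D3(BJ)/def2-SVP; the structures are the gas-phase ones throughout, and a solvent model is laid on them in single-point calculations; barriers are heights above the separated molecules. For this step the calculation gives a barrier of 4.5 kcal/mol in the gas phase and of 6.7 kcal/mol in a conductor-like polarizable continuum model of acetonitrile: the change of medium shifts the barrier by +2.2 kcal/mol. Across the 1,540 steps counted in this class, a median shift of +1.6 kcal/mol is found, and a span of +0.8 kcal/mol to +3.0 kcal/mol for eight of ten; this step is one of the counted; it lies within that span. As for a further step of this class, its barrier in the gas phase plus 1.6 kcal/mol stands for the one in the conductor-like model of acetonitrile, the margin being 1.4 kcal/mol (so far does the span reach from its median); that margin is on the change of medium alone; with 1.4 kcal/mol of margin on 1.6 kcal/mol, eight cases of ten share the sign of the shift, while its size runs from +0.8 kcal/mol to +3.0 kcal/mol. Carried out on this step, the rule gives 4.5 kcal/mol plus 1.6 kcal/mol, that is 6.1 kcal/mol, beside 6.7 kcal/mol computed in the conductor-like model of acetonitrile; the gap, 0.6 kcal/mol, lies inside the margin; had nothing been added, 2.2 kcal/mol would lie between the two.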